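One bond has to break in `C[Si](C)(C)C[C@:2]1(C)[CH:7]=[CH:6][C:5]1=O>>C[Si](C)(C)C/[C:2](C)=[CH:7]\[CH:6]=[C:5]=O`: C5-C2, the ring bond between the carbonyl carbon C5 and the quaternary carbon C2, which bears the methyl group and the trimethylsilylmethyl group. No new bond between atoms forms. The drawn structures also shift the bonding along the chain of C5, C6, C7 and C2: C6-C7 drops to a single bond, C5-C6 rises to a double bond, and C7-C2 rises to a double bond. In the product C5 carries double bonds to both C6 and its oxygen, and the four-membered ring of the reactant is gone.

As drawn, from left to right, this step is an electrocyclic ring opening of a cyclobutenone to a vinylketene.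

Where were the structures of this path found? The saddle point and the minima on both sides were optimised at B3LYP-D3(BJ)/def2-SVP. Each of the other levels that come up here is a single point on those structures.

Every energy needs a reference before anything can be said of it. Where do the counts start? Barriers are counted from the reactant at its lowest located minimum; unless something else is named they are given in electronic energy, in the gas phase, at B3LYP-D3(BJ)/def2-SVP.

What does each of the other levels do to the barrier of this opening? Keep the functional of the geometry's own level and exchange only the basis set: going from B3LYP-D3(BJ)/def2-SVP to B3LYP-D3(BJ)/def2-TZVP//B3LYP-D3(BJ)/def2-SVP, in electronic energy in the gas phase, lowers the barrier, counted from the reactant at its lowest located minimum, by 1.5 kcal/mol. Put a different functional on that same basis set, and going from B3LYP-D3(BJ)/def2-SVP to M06-2X/def2-TZVP//B3LYP-D3(BJ)/def2-SVP, in electronic energy in the gas phase, raises the barrier, counted from the reactant at its lowest located minimum, by 2.3 kcal/mol. The third level exchanges functional and basis set alike: going from B3LYP-D3(BJ)/def2-SVP to ωB97X-D/6-311+G(d,p)//B3LYP-D3(BJ)/def2-SVP, in electronic energy in the gas phase, raises the barrier, counted from the reactant at its lowest located minimum, by 4.3 kcal/mol.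

How high, then, is the saddle point in each case, with the levels taken in that same order? The barrier in electronic energy above the reactant at its lowest located minimum in the gas phase, always with the saddle point and the minima on both sides as optimised at B3LYP-D3(BJ)/def2-SVP, comes to 28.9 kcal/mol at B3LYP-D3(BJ)/def2-SVP, 27.4 kcal/mol at B3LYP-D3(BJ)/def2-TZVP, 31.2 kcal/mol at M06-2X/def2-TZVP and 33.2 kcal/mol at ωB97X-D/6-311+G(d,p).

What separates the two ends of the path, the ring `C[C@@]1(C[Si](C)(C)C)C=CC1=O` and the open chain `C/C(=C/C=C=O)C[Si](C)(C)C`? Now the reaction energies, level by level. At the geometry's own level, the opening has a reaction energy between the reactant and the product, each at its lowest located minimum, in electronic energy at B3LYP-D3(BJ)/def2-SVP in the gas phase that comes to -8.2 kcal/mol. The exchange of the basis set alone brings a reaction energy between the reactant and the product, each at its lowest located minimum, in electronic energy at B3LYP-D3(BJ)/def2-TZVP//B3LYP-D3(BJ)/def2-SVP in the gas phase that comes to -10.7 kcal/mol. The second functional on that basis set brings a reaction energy between the reactant and the product, each at its lowest located minimum, in electronic energy at M06-2X/def2-TZVP//B3LYP-D3(BJ)/def2-SVP in the gas phase that comes to -8.1 kcal/mol. The third level closes the series with a reaction energy between the reactant and the product, each at its lowest located minimum, in electronic energy at ωB97X-D/6-311+G(d,p)//B3LYP-D3(BJ)/def2-SVP in the gas phase that comes to -4.4 kcal/mol.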